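In `[H]/[N:7]=[C:1](/[C:6](C)=[N:8]/C)[NH:4]C>>C[N:8]([C:6](C)=[C:1]=[NH:7])[NH:4]C`, the bond to be made is N4-N8 and the bond to be broken is N4-C1. What changes in this step is this: a nitrogen-nitrogen bond forms, a carbon-nitrogen bond breaks, a carbon-carbon single bond becomes a double bond and a carbon-nitrogen double bond becomes a single bond; the class of this step holds steps that start from one molecule, taken from a public data set and computed anew, that share one pattern of such changes with it. Membership goes by the changing bonds and by which of them share an atom, not by what else the molecule bears; the largest member has 9 non-hydrogen atoms. The reactant is a neutral molecule of eight non-hydrogen atoms, an amidine joined through its central carbon to an imine. C1 is the amidine carbon: it carries N7 through a double bond, N4 through a single bond, and C6. N7 bears one hydrogen, and N4 bears one hydrogen and one methyl group. C6 is the imine carbon: it carries a methyl group and is double-bonded to N8, which bears the third methyl group. Along the chain N4, C1, C6, N8 the two outer nitrogens stand three bonds apart, and the new bond joins them directly. C1-C6 rises to a double bond and C6-N8 drops to a single bond. At the saddle point, four of the five labelled atoms form a ring and the fifth lies outside it. The product, also neutral, is a ketenimine bearing a hydrazine unit: C1 now has two neighbours, C6 and N7, each held through a double bond, C6 now carries N8 through a single bond, and N8 now bears N4. The two barriers are taken from the minimum at the reactant end of the path; one level serves throughout, B3LYP-D3(BJ)/def2-SVP in the gas phase, for geometries and harmonic frequencies too; in this class one molecule passes through the saddle point. Vibrations keep half a quantum each even at absolute zero: the zero-point energy; its change on the way to the saddle point goes into the barrier. This step's barrier goes from 90.2 kcal/mol in electronic energy to 87.9 kcal/mol with zero-point energy: by -2.3 kcal/mol. In the 56 steps counted for this class the median correction is -2.1 kcal/mol, four in five from -2.8 kcal/mol to -1.5 kcal/mol; this step's correction lies inside that range. To estimate a further step of this class, take 2.1 kcal/mol off its electronic barrier and expect to be within 0.7 kcal/mol, as for at least four in five counted steps. Here: 90.2 kcal/mol less 2.1 kcal/mol leaves 88.1 kcal/mol, against 87.9 kcal/mol computed: 0.2 kcal/mol apart, inside the margin.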